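Let us put on the board what the forecaster could see, and what not. It had the two drawn structures, the list of bonds that change, the method and the medium. It had no energy, no distance and no bond order from any calculation.

The reactant is `O=C1NC[C@H]2CN12`, with labels `O=C1N2C[C@@H]2[CH2:9][NH:2]1`. A five-membered ring shares one edge with an aziridine. In that ring C9 is a methylene carbon that carries H9a and H9b, with N2 on one side and the aziridine carbon on the other. The products are `[H][H]` and `[O-]C1=[N+]2C[C@@H]2[C-:9]=[NH+:2]1`. So both hydrogens leave one and the same carbon: C9-H9a breaks, C9-H9b breaks, and H9a-H9b forms. The three reacting atoms C9, H9a and H9b make a ring of three at the transition state. In the drawing N2-C9 rises to a double bond, with formal charges on both atoms, while the carbonyl's carbon-oxygen bond drops to a single bond and the bond from that carbon to the aziridine nitrogen rises to a double bond.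

Now the forecast. The forecaster reasoned that C9 would be left as a divalent carbon helped by the lone pair on N2. It thought that this lone pair was partly committed to the neighbouring carbonyl group, so the help should be limited. It also held that squeezing two hydrogens into a three-membered arrangement should give poor overlap. On both counts a costly climb was expected. For the geometry, the forecaster pictured H9b leaving like a hydride, and it expected the bond from C9 to H9b to be clearly stretched while H9a would stay closer to carbon. The new bond between the hydrogens should by then be largely made, it thought. The forecaster judged that the product side would lie high in energy, so it expected a transition state that looks like the products.

We turn to the calculation, geometry before energy. At the reactant end it gives a C9-H9a distance of 1.10 Å at the reactant end of the path and a C9-H9b distance of 1.10 Å. The saddle point shows lengths of 0.99 Å for H9a-H9b and 1.23 Å for C9-H9a and 1.83 Å for C9-H9b at the transition state. For reference, the calculation gives an H9a-H9b distance of 0.76 Å at the product end of the path.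

How are the electrons shared there? A word on definitions: bond orders are Wiberg bond orders in the IAO basis and charges are IAO charges, at B3LYP-D3(BJ)/def2-SVP. For the two bonds to carbon, the bond order of C9-H9b at the transition state, 0.48, is smaller than that of C9-H9a, 0.60. The hydrogens are joined by a bond order of 0.34 for H9a-H9b at the transition state, and next to them the calculation finds a bond order of 1.28 for N2-C9. On the hydride question, the charges start from 0.13 e on H9b at the reactant end of the path, and the saddle point carries -0.09 e on H9b at the transition state beside 0.16 e on H9a. As for progress, C9-H9b stands at 50% of its change in bond order, and C9-H9a and H9a-H9b are about equally far along at the transition state. Over the set, on average the three forming and breaking bonds stand at 40% of their change in bond order at the transition state. We also note that along the path the bonds change in one stage.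

Now we need an energy, and a convention for it: unless something else is named, an energy here is an electronic energy at ωB97M-V/def2-TZVP on geometries from B3LYP-D3(BJ)/def2-SVP in the gas phase, and a barrier is counted from the minimum at the reactant end of the path. For the climb the calculation gives a barrier of 87.9 kcal/mol in electronic energy above the minimum at the reactant end of the path at ωB97M-V/def2-TZVP//B3LYP-D3(BJ)/def2-SVP in the gas phase. Across the whole step it gives a reaction energy of 66.2 kcal/mol in electronic energy between the minima at the two ends of the path at ωB97M-V/def2-TZVP//B3LYP-D3(BJ)/def2-SVP in the gas phase.

That leaves the guesses, one at a time. On the height: the blind forecast of 85.0 kcal/mol for the barrier in electronic energy above the minimum at the reactant end of the path at ωB97M-V/def2-TZVP//B3LYP-D3(BJ)/def2-SVP in the gas phase came out 2.9 kcal/mol too low. On the distance between the two hydrogens: the blind forecast of 0.98 Å for H9a-H9b at the transition state came out 0.01 Å too short, which counts as a hit. On the stretched bond to carbon: the forecast of 1.45 Å for C9-H9b came out 0.38 Å too short. On where the saddle point sits along the path: the blind forecast that the transition state would be late does not hold: the saddle point is central.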